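`CO[C@@H:2]1[C:5](=O)[CH:9]=[C:1]1O[Si](C)(C)C`

Start with the ring as drawn. It has four carbons: C2 carries a methoxy group and a hydrogen, C5 is the ring carbonyl carbon, C9 carries a hydrogen, and C1 carries the group that varies. That group is trimethylsiloxy in `CO[C@@H:2]1[C:5](=O)[CH:9]=[C:1]1O[Si](C)(C)C` and nitro in `CO[C@H:2]1[C:5](=O)[CH:9]=[C:1]1[N+](=O)[O-]`. Reading across to the open-chain product, C5-C2 breaks, C5-C9 rises to a double bond, C1-C2 rises to a double bond and C9-C1 drops to a single bond. C5 ends up as the ketene carbon. The varied group therefore stands on C1, a carbon that keeps both its ring neighbours and sits next to C2, one end of the breaking bond.

From the structures alone, what should the swap do? The forecaster reasoned that the methoxy oxygen on C2 would feed its lone pair into the new C1-C2 double bond as C5-C2 stretches. It expected that push to meet a pull from the nitro group on C1, and it thought the transition state would already enjoy much of this conjugation. For the trimethylsiloxy member it expected two oxygen donors on neighbouring carbons to compete for the same pi system. It reasoned that this member would gain less by opening and would reach a higher transition state. The forecaster concluded that the nitro member would have the lower barrier, and it guessed the size of the gap too.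

Energies are given in electronic energy at ωB97M-V/def2-TZVP//B3LYP-D3(BJ)/def2-SVP in the gas phase, unless something else is named, and a barrier is counted from the reactant at its lowest located minimum. The blind forecast that the nitro member would have the lower barrier holds: the barrier in electronic energy above the reactant at its lowest located minimum at ωB97M-V/def2-TZVP//B3LYP-D3(BJ)/def2-SVP in the gas phase for the nitro member, 31.4 kcal/mol, is lower than that for the trimethylsiloxy member, 38.7 kcal/mol. On the size of the gap, the blind forecast of 4.0 kcal/mol for the gap by which the nitro member would lie below the other, both barriers taken in electronic energy above the reactant at its lowest located minimum at ωB97M-V/def2-TZVP//B3LYP-D3(BJ)/def2-SVP in the gas phase, came out 3.3 kcal/mol too small.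

Now the pair side by side: the barrier in electronic energy above the reactant at its lowest located minimum at ωB97M-V/def2-TZVP//B3LYP-D3(BJ)/def2-SVP in the gas phase of the nitro member lies 7.3 kcal/mol below that of the trimethylsiloxy member. Set beside that, the barrier in electronic energy above the reactant at its lowest located minimum at B3LYP-D3(BJ)/def2-SVP in the gas phase for the trimethylsiloxy member, 35.2 kcal/mol, is higher than that for the nitro member, 26.3 kcal/mol.

Next, each member's transition state. By bond order is meant the Wiberg bond order in the IAO basis, by charge the IAO charge, at B3LYP-D3(BJ)/def2-SVP. The bond to take up is the breaking one, C5-C2, whose end C2 is bonded to the carbon that carries the change. The share of its change in bond order that C5-C2 has made at the transition state of the nitro member, 52%, is smaller than that at the transition state of the trimethylsiloxy member, 60%. As for the position along the path, the transition state is central in both members. For the end of the step, the reaction energy in electronic energy between the separate, relaxed molecules of the two sides at ωB97M-V/def2-TZVP//B3LYP-D3(BJ)/def2-SVP in the gas phase for the nitro member, -14.7 kcal/mol, is lower than that for the trimethylsiloxy member, 5.5 kcal/mol.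

Back to the transition states for the charges on the two ends of the breaking bond. Take the carbonyl end: the charge on C5 at the transition state of the trimethylsiloxy member, 0.36 e, and that at the transition state of the nitro member, 0.37 e, are about the same. At the end beside the varied group, the charge on C2 at the transition state of the trimethylsiloxy member, -0.04 e, is more negative than that at the transition state of the nitro member, 0.01 e.

Does the charge on C2 at the transition state go with the barrier in this pair?

In this pair the lower barrier in electronic energy above the reactant at its lowest located minimum at ωB97M-V/def2-TZVP//B3LYP-D3(BJ)/def2-SVP in the gas phase goes with the more positive charge on C2 at the transition state.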